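`C[S:9]Cc1ccccc1.FC(F)(F)[C:1](=[O:8])[O:7][OH:4]`

I start with what is drawn. Sulfur S9 carries a methyl group and a benzyl group, and the benzyl group ends in a six-membered ring. In the second molecule, C1 carries a trifluoromethyl group. C1 also holds two oxygens: O8 by a double bond and O7 by a single bond. O7 is joined to O4, and O4 holds H4. The step as drawn is `C[S:9]Cc1ccccc1.FC(F)(F)[C:1](=[O:8])[O:7][OH:4]>>C[S@:9](Cc1ccccc1)=[O:4].FC(F)(F)[C:1]([OH:8])=[O:7]`. The step drawn here, read from left to right, is an oxidation of a sulfide or thiophene at sulfur by a peracid.

Now I do the bookkeeping, one bond at a time. S9-O4 forms. H4-O8 forms. O4-H4 breaks. O4-O7 breaks. So O4 ends up on S9, and H4 ends up on O8. I also read the carboxyl end of the product: C1-O8 drops to a single bond, and O7-C1 rises to a double bond. O4 stands in three of the four forming and breaking bonds. H4 stands in two. The methyl group and the benzyl group stay on S9 on both sides of the arrow. That settles the drawing.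

I fix my terms now. Energies are given in electronic energy at B3LYP-D3(BJ)/def2-SVP in the gas phase, unless something else is named, and a barrier is counted from the complex of the two partners. Bond orders are Wiberg bond orders in the IAO basis.

I walk the path from the reactant end. Where does the transition state lie? The transition state comes at 20% of the stretch of the path in which the bonds change. The calculation gives a barrier of 8.1 kcal/mol in electronic energy above the complex of the two partners at B3LYP-D3(BJ)/def2-SVP in the gas phase. Beside it stands a barrier of 15.3 kcal/mol in electronic energy above the complex of the two partners at ωB97M-V/def2-TZVP//B3LYP-D3(BJ)/def2-SVP in the gas phase.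

How far have the four bonds come at that saddle point? The four forming and breaking bonds have made 17% of their change in bond order at the transition state, on average: by that measure (under 40% early, over 60% late) it is early; where it lies on the way, in per cent of the stretch, is another measure. Which has moved further there, O4-O7 or O4-H4? At the transition state, O4-H4 is less advanced than O4-O7.

I look at the atoms around O4 now, with S9 on one side and O7 on the other. In the calculation, at 26% of the stretch of the path in which the bonds change the electronic energy at B3LYP-D3(BJ)/def2-SVP in the gas phase is 7.9 kcal/mol above the complex of the two partners, with S9-O4 at 2.23 Å (bond order 0.42), H4-O8 at 1.85 Å (0.08), O4-H4 at 0.99 Å (0.77), O4-O7 at 1.79 Å (0.53).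

Do the bonds change together or one after the other? Along the path O4-O7 changes before O4-H4, and along the path O4-H4 lags behind S9-O4. I note the overall form as well: the path has a single stage.

That leaves H4. Do H4-O8 and O4-H4 keep pace with each other? Along the path H4-O8 and O4-H4 change together.

I watch H4 now, between O4 and O8. By the calculation, at 100% of the stretch of the path in which the bonds change the electronic energy at B3LYP-D3(BJ)/def2-SVP in the gas phase is 26.6 kcal/mol below the complex of the two partners, with S9-O4 at 1.57 Å (bond order 1.09), H4-O8 at 1.12 Å (0.59), O4-H4 at 1.46 Å (0.25), O4-O7 at 2.43 Å (0.01). At 100% of that stretch the path is not yet at its end: the energy there lies 23.3 kcal/mol above the minimum at the product end of the path. The calculation ends with a reaction energy in electronic energy between the minima at the two ends of the path at B3LYP-D3(BJ)/def2-SVP in the gas phase that comes to -49.9 kcal/mol. A basis as small as def2-SVP describes oxidised sulfur poorly. On the same geometries the more reliable ωB97M-V/def2-TZVP gives this step a reaction energy of -59.2 kcal/mol.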